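Question: for the rearrangement `[H]/N=[C:8](\[C:1](C)=[C:2](/C)N)[CH:7](C)N>>C[C:1](=[C:8]=N)[C:2](C)(N)[CH:7](C)N`, how high is the barrier, how long are the two changing carbon-carbon bonds at the saddle point, and where does the transition state lie between the two sides?

The forecaster could see the drawn structures of the reactant `[H]/N=[C:8](\[C:1](C)=[C:2](/C)N)[CH:7](C)N` and the product `C[C:1](=[C:8]=N)[C:2](C)(N)[CH:7](C)N`, the list of bonds that change, and the level and medium; it saw no number of the calculation. The drawings show this much. In the reactant, C7 bears a methyl group and an amino group and is bonded to the imine carbon C8. C8 is bonded to C1, and C1 is joined by a double bond to C2, which bears a methyl group and an amino group. In the product, the bond C7-C2 forms and the bond C7-C8 breaks. C8-C1 rises to a double bond, and C1-C2 drops to a single bond. The four reacting atoms C7, C8, C1 and C2 form a ring of four at the transition state.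

The forecaster reasoned that this is a shift of an alkyl carbon from one terminus of a three-carbon unit to the other. It reasoned that no bond to a heteroatom changes, so that nothing polar would assist. The forecaster pictured C7 bound partly to both termini at the saddle point, with both bonds expected to be stretched beyond ordinary single bonds. The forecaster thought that the amino groups on C2 and C7 could give some electronic help, and it thought that this help would trim the barrier only slightly. The migrating carbon was thought to offer no orbital of its own to bridge the gap. The forecaster argued that the reactant would give up the conjugation of its enamine and imine parts for a cumulated unit, so that the product should lie above the reactant. The forecaster inferred that the transition state should then look like the product, and that C7-C2 should be the shorter of the two changing bonds. The forecaster concluded that a forced shift of this kind should demand a high barrier.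

Now the calculation, geometry before energies. The saddle point shows C7-C2 at 2.45 Å and C7-C8 at 2.29 Å at the transition state. On what the next quantities mean: the bond orders are of Wiberg's kind, in the IAO basis and the charges are IAO charges, at B3LYP-D3(BJ)/def2-SVP on the data set's geometries. On how far each bond has come: C7-C2 has made 27% of its change in bond order at the transition state, and C7-C8 has made 64% of its change in bond order. For the pair, the two forming and breaking bonds have made 46% of their change in bond order on average. The other two bonds of the ring show a bond order of 1.54 for C8-C1 and a bond order of 1.14 for C1-C2.

For the energies a convention is needed: what follows is electronic energy at B3LYP-D3/TZVP in the gas phase wherever nothing else is named, with each barrier counted from the reactant as the data set optimised it on its own. The saddle point and the energies, at B3LYP-D3/TZVP, come from the RGD1 data set, which assigned the saddle point to this reaction with a trained classifier and reports no path followed from it at a DFT level; ours, on the data set's geometries, are the bond orders and charges, at B3LYP-D3(BJ)/def2-SVP. The calculation gives a barrier in electronic energy at B3LYP-D3/TZVP in the gas phase (above the reactant as the data set optimised it on its own) that comes to 77.9 kcal/mol. For the two sides it gives a reaction energy of 16.4 kcal/mol in electronic energy at B3LYP-D3/TZVP in the gas phase (between the molecules of the two sides, each as the data set optimised it on its own). For the way back it gives a reverse barrier of 61.5 kcal/mol in electronic energy at B3LYP-D3/TZVP in the gas phase (above the product as the data set optimised it on its own).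

The verdicts, item by item. On the forming bond: the blind forecast of 2.10 Å for C7-C2 at the transition state came out 0.35 Å too short. On the breaking bond: the forecast of 2.28 Å for C7-C8 came out 0.01 Å too short, which counts as a hit. On the position of the saddle point: the blind forecast that the transition state would be late does not hold: the transition state is central. On the barrier: the blind forecast of 52.0 kcal/mol for the barrier in electronic energy at B3LYP-D3/TZVP in the gas phase (above the reactant as the data set optimised it on its own) came out 25.9 kcal/mol too low.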